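Look at the labelled reaction in front of you: `Fc1cc(F)cc([C:9]#[N+:8][N-:4][C:5](C2CC2)=[O:7])c1>>Fc1cc(F)cc(-[c:9]2[o:7][c:5](C3CC3)[n:4][n:8]2)c1`. What sits on the reacting atoms? C9 carries a phenyl ring with two fluorine atoms and is triply bonded to N8, which bears a formal positive charge. N8 is joined to N4, which bears a formal negative charge, and N4 is joined to C5. C5 carries a cyclopropyl group and is double-bonded to O7.

As drawn, from left to right, this step is a ring closure of an N-acyl nitrile imine to a 1,3,4-oxadiazole.

What has to happen? One new bond forms, C9-O7. The product holds a five-membered ring. C5-O7 drops to a single bond, N4-C5 rises to a double bond, and the triple bond C9-N8 drops to a double bond. How much of this has happened at the transition state, and how high is the climb to reach it?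

Bond orders are Wiberg bond orders in the IAO basis and charges are IAO charges, at B3LYP-D3(BJ)/def2-SVP. Take the new bond. The optimised saddle point shows a C9-O7 distance of 2.31 Å at the transition state, to be set beside a C9-O7 distance of 1.37 Å at the product end of the path. At the saddle point you also find a bond order of 0.21 for C9-O7 at the transition state, and C9-O7 stands at 16% of its change in bond order. What about the neighbouring bonds? Here you read a bond order of 1.63 for C5-O7, a bond order of 1.17 for N4-C5 and a bond order of 2.19 for C9-N8.

What do the charges do where the two atoms meet? The calculation has C9 with a charge of 0.09 e at the reactant end of the path and C9 with a charge of 0.18 e at the transition state. On the oxygen side there is O7 with a charge of -0.47 e at the reactant end of the path and O7 with a charge of -0.46 e at the transition state.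

So where on the path are you? The transition state is early, and the path runs in one stage.

Now the energies. Energies are given in free energy (low modes after Grimme, 1 M) at ωB97M-V/def2-TZVP//B3LYP-D3(BJ)/def2-SVP in the gas phase and a barrier is counted from the reactant at its lowest located minimum, unless something else is named. The calculation gives a barrier that comes to 6.2 kcal/mol in free energy (low modes after Grimme, 1 M) above the reactant at its lowest located minimum at ωB97M-V/def2-TZVP//B3LYP-D3(BJ)/def2-SVP in the gas phase. And where does the step end? It ends with a reaction energy of -38.3 kcal/mol in free energy (low modes after Grimme, 1 M) between the reactant and the product, each at its lowest located minimum at ωB97M-V/def2-TZVP//B3LYP-D3(BJ)/def2-SVP in the gas phase.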